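The forecaster had the structures in front of it and the list of bonds that change, and it had no number from the calculation. The step on the page is `O=[C:8]([CH:6]=[N+:7]=[N-:2])[CH2:5]Cc1cccc(C(F)(F)F)c1>>[N:2]#[N:7].O=[C:8]=[CH:6][CH2:5]Cc1cccc(C(F)(F)F)c1`. Read the left side as a synthetic chemist reads it: C8 is the carbonyl carbon, C6 is its neighbour carrying the diazo group through N7, and N2 is the outer end of that group. C5 is the methylene on the other side of the carbonyl, and a second methylene then leads to a benzene ring with a trifluoromethyl group on it. On the right side N7 and N2 have left as dinitrogen, and the chain has moved. C5 is now joined to C6. C6-N7 breaks, C5-C8 breaks and C5-C6 forms, and the oxygen stays on C8. As drawn, from left to right, this step is a Wolff rearrangement.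

The forecaster pictured C5 shifting from C8 onto C6 in the same motion that took N7 away. It judged that the ring would exert only a weak inductive pull from behind its two methylene units. It reasoned that a primary alkyl group would migrate reasonably well. It argued that such a group would be less able than aryl or hydrogen to stabilise a bridging arrangement. It concluded that this weakness would push the barrier up. At the saddle point the forecaster expected the loss of nitrogen to have gone a good way. The alkyl shift should have started only a little by then. C5 should have moved somewhat toward C6, and C5-C8 should be stretched by a small amount. The forecaster pictured a loosened starting molecule with incipient bridging at that point. It concluded that the transition state would be early with respect to the heavy atoms. It guessed one figure for the barrier and one distance each for C5-C6 and C5-C8.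

Now the calculation. The saddle point of this step carries a single imaginary frequency of 257i cm-1, and the path has a single stage. How high is the climb to it? Barriers are counted from the minimum at the reactant end of the path; unless something else is named they are given in free energy (low modes after Grimme, 1 M), in the gas phase, at ωB97M-V/def2-TZVP//B3LYP-D3(BJ)/def2-SVP. For this step the calculation gives a 32.0 kcal/mol barrier in free energy (low modes after Grimme, 1 M) above the minimum at the reactant end of the path at ωB97M-V/def2-TZVP//B3LYP-D3(BJ)/def2-SVP in the gas phase. The blind forecast of 27.0 kcal/mol for the barrier in free energy (low modes after Grimme, 1 M) above the minimum at the reactant end of the path at ωB97M-V/def2-TZVP//B3LYP-D3(BJ)/def2-SVP in the gas phase was 5.0 kcal/mol too low. Beyond the saddle point the path runs out to a reaction energy in free energy (low modes after Grimme, 1 M) between the minima at the two ends of the path at ωB97M-V/def2-TZVP//B3LYP-D3(BJ)/def2-SVP in the gas phase that comes to -37.7 kcal/mol.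

Next comes the bond that the alkyl group leaves. This bond begins as C5-C8 measuring 1.53 Å at the reactant end of the path. Then comes C5-C8 measuring 1.59 Å at the transition state. The forecast of 1.58 Å for C5-C8 was 0.01 Å too short, which counts as a hit. The bond that forms ends as C5-C6 measuring 1.51 Å at the product end of the path. Back up the path stands C5-C6 measuring 2.20 Å at the transition state. The forecast of 2.15 Å for C5-C6 was 0.05 Å too short, which counts as a hit. The bond to the departing nitrogen starts out as C6-N7 measuring 1.31 Å at the reactant end of the path, and its next mark is C6-N7 measuring 2.22 Å at the transition state.

How far has each bond come in terms of bonding? The bond orders are of Wiberg's kind, in the IAO basis and the charges are IAO charges, at B3LYP-D3(BJ)/def2-SVP. The calculation has a bond order of 0.20 for C6-N7 at the transition state, a bond order of 0.81 for C5-C8 and a bond order of 0.18 for C5-C6. For the nitrogen, it pairs N7 with a charge of 0.26 e at the reactant end of the path with N7 with a charge of 0.04 e at the transition state. For the diazo carbon, it pairs C6 with a charge of -0.29 e at the reactant end of the path with C6 with a charge of -0.22 e at the transition state. Set against the whole journey of each bond, C6-N7 has made 85% of its change in bond order. C5-C6 has made 18% of its change in bond order, and C5-C8 has made 17% of its change in bond order. On average the three forming and breaking bonds stand at 40% of their change in bond order. Then there is the vibration that carries the molecule across: C6-N7 makes up 74% of the stretching of the three forming and breaking bonds in the imaginary mode, C5-C6 makes up 22% of the stretching of the three forming and breaking bonds in the imaginary mode, and C5-C8 makes up 3% of the stretching of the three forming and breaking bonds in the imaginary mode. As for timing, along the path C6-N7 changes before C5-C6, and along the path C6-N7 changes before C5-C8. On where the saddle point sits, the blind forecast that the transition state would be early holds: the saddle point is early.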